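`CN(N)[C:9](=O)/[CH:8]=[CH:7]\[O:5]N`

Look at the ring of four reacting atoms at the saddle point, C9, C8, C7 and O5, and read them off the reaction as drawn: `CN(N)[C:9](=O)/[CH:8]=[CH:7]\[O:5]N>>CN(N)[C:9](=O)[O:5]N.[CH:7]#[CH:8]`. A class here gathers steps in which the same bonds change; in this step a carbon-oxygen bond forms, a carbon-carbon bond breaks, a carbon-oxygen bond breaks and a carbon-carbon double bond becomes a triple bond; its fellow members are steps that start from one molecule, from a public data set, recomputed here. In the steps of one class the same bonds change and the same ones share an atom; the members have at most 10 non-hydrogen atoms.

What is the reactant? You have one open chain built round the double bond C7-C8. C8 bears a hydrogen and the carbonyl carbon C9. C7 bears a hydrogen and the oxygen O5. The double bond is drawn cis: C9 and O5 stand on the same side of it. What sits on C9 beyond that? A doubly bonded oxygen and a nitrogen, and that nitrogen carries a methyl group and an amino group. O5 carries an amino group of its own through an oxygen-nitrogen single bond. Which bonds change? C9-O5 forms, C9-C8 and C7-O5 break, and C7-C8 becomes a triple bond. What stands at the end? You have `CN(N)[C:9](=O)[O:5]N`, where C9 bears O5 in place of C8, and ethyne, `[CH:7]#[CH:8]`, where C7 and C8 bear one hydrogen each.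

In this class one molecule passes through the saddle point; its barriers here are measured from the minimum at the reactant end of the path, at B3LYP-D3(BJ)/def2-SVP, gas phase, on that level's own geometries and harmonic frequencies. No vibration is ever at rest; what all of them keep at absolute zero is the zero-point energy, and its change enters the barrier. For this step the calculation gives 81.8 kcal/mol in electronic energy and 78.5 kcal/mol with zero-point energy: its correction is -3.3 kcal/mol. 78 of this class's steps give a median correction of -3.4 kcal/mol; their middle four fifths span -4.2 kcal/mol to -2.4 kcal/mol; the step told here lies inside that range. To estimate a further step of this class, take 3.4 kcal/mol off its electronic barrier and expect to be within 1.0 kcal/mol, as for at least four in five counted steps. Here: 78.4 kcal/mol with the median correction, 78.5 kcal/mol by the calculation: 0.1 kcal/mol apart, inside the margin.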